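Start with the bonds you have to make and break in this reaction: `Cl[C:4]#[N+:7][O-:5].COC(=O)[C:9](OC(C)=O)=[CH2:2]>>COC(=O)[C@:9]1(OC(C)=O)[C:4](Cl)=[N:7][O:5][CH2:2]1`. What has to be made? Two bonds form, C4-C9 and O5-C2. And what has to be broken? Nothing comes apart entirely: C9-C2 drops to a single bond, and C4-N7 is drawn triple on the left and double on the right.

Now read the two reactants. Take the chlorine-bearing one, a nitrile oxide. Carbon C4 carries the chlorine and a triple bond to N7; N7 carries the formal plus charge and is joined to O5, which carries the formal minus charge. The other reactant is an alkene: C9 is doubly bonded to the methylene carbon C2, and C9 also bears the acetoxy group and the methyl ester group.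

Which atoms take up the new bonds? In the chain of C4, N7 and O5, the two ends do, and N7 takes up none. On the alkene, both carbons do. Which end goes to which carbon? The product tells you: C4 is bound to C9, the carbon with the two groups, and O5 is bound to the methylene carbon C2.

What do you get? Walk round from C9 to C4, on to N7, O5 and C2, and back to C9: a five-membered ring closes, with O5 and N7 as neighbours. The formal charges are gone, and N7 and O5 are neutral as drawn. C4 keeps its chlorine. C9 now holds four different groups, the acetoxy group, the methyl ester group, C4 and C2, and the product is drawn as one configuration. Nothing leaves, so every atom of the two reactants stands in the product.

And the transition state? The reacting atoms form a ring of five atoms there, and the carbonyl group of the methyl ester is s-cis to the reacting C9-C2 double bond. How high is that saddle point?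

Each number in a solvent rests on single points at the gas-phase geometries, in electronic energy at B3LYP-D3(BJ)/def2-SVP, and is set against the gas phase; the barrier is counted from the complex of the two partners; up to 0.5 kcal/mol counts as about the same. Here the calculation gives a barrier of 11.7 kcal/mol in the gas phase. Acetonitrile raises the barrier by 1.0 kcal/mol in the conductor-like model and raises it by 0.3 kcal/mol in SMD: the second counts as about the same as in the gas phase. Toluene raises the barrier by 0.5 kcal/mol in the conductor-like model and leaves it unchanged to the tenth of a kcal/mol in SMD: both count as about the same as in the gas phase. Acetonitrile and toluene leave the barrier about where the other does, 0.5 kcal/mol apart, both in the conductor-like model. The charges are IAO charges. As drawn, the labelled atoms are C4, N7 and O5 of the nitrile oxide and C9 and C2 of the alkene, and at them C4-C9 and O5-C2 form, C9-C2 drops to a single bond and C4-N7 goes from triple to double. Signs aside, the labelled atoms bear 0.29 e less charge at the transition state than at the reactant end of the path. In every 100 steps computed alike whose labelled atoms bear over 0.10 e less charge, signs aside, at the transition state, acetonitrile in the conductor-like model lowers the barrier in 31, raises it in 33 and leaves it about the same in 36: this step belongs to the 33 with the higher barrier; in SMD acetonitrile leaves this step's barrier about the same.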